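Two bonds have to break in `O=[C:2]1[O:4][CH2:9][C@H:7]1C(F)(F)F>>O=[C:2]=[O:4].FC(F)(F)[CH:7]=[CH2:9]`: C7-C2 and C9-O4. No bond joins two atoms that were apart in the reactant. The other two ring bonds stay in place: C7-C9 rises to a double bond, and O4-C2 rises to a double bond.

What does the reactant look like? `O=[C:2]1[O:4][CH2:9][C@H:7]1C(F)(F)F` is a lactone with a ring of four atoms: the carbonyl carbon C2, the ring oxygen O4, the methylene carbon C9 and the carbon C7. C2 also carries the carbonyl oxygen outside the ring. C7 carries one hydrogen and the trifluoromethyl group, and it is the one stereocentre of the molecule. C9 carries two hydrogens. No atom bears a formal charge.

Where do the atoms go? The two breaking bonds lie opposite each other in the ring, so the ring comes apart into two fragments with two ring atoms each. C2 keeps O4 and the carbonyl oxygen and becomes carbon dioxide, `O=C=O`, a carbon with two double bonds to oxygen. C7 and C9 stay bonded and become the alkene `[CH2:9]=[CH:7]C(F)(F)F`, with the trifluoromethyl group on C7 and with C9 as the methylene end. No hydrogen changes its carbon, and C7 is no stereocentre in the product.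

One molecule goes in and two come out, and every atom of the reactant appears in one of the two products. The drawn equation shows where the bonds end up and says nothing of the path between the two sides.

How high is the pass between the lactone and its two products?

Energies are electronic, at B3LYP-D3(BJ)/def2-SVP; the barrier is counted from the minimum at the reactant end of the path; each number in a solvent rests on single points at the gas-phase geometries and is set against the gas phase; 0.5 kcal/mol or less counts as about the same.

The calculation gives this cleavage a barrier of 39.9 kcal/mol in the gas phase.

For acetonitrile, the conductor-like model lowers the barrier by 0.3 kcal/mol; SMD lowers it by 0.2 kcal/mol: both count as about the same as in the gas phase.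

For toluene, the conductor-like model lowers the barrier by 0.1 kcal/mol; SMD leaves it unchanged to the tenth of a kcal/mol: both count as about the same as in the gas phase.

In the conductor-like model the barrier comes out about the same in acetonitrile and in toluene: 0.2 kcal/mol apart.

The charges are IAO charges.

The labelled atoms are C2, O4, C7 and C9, the atoms of the drawn lactone ring: C7-C2 and C9-O4 break, while C7-C9 and O4-C2 each rise to a double bond.

The labelled atoms bear 0.24 e more charge, whatever its sign, at the transition state than at the reactant end of the path.

In every 100 steps computed alike whose labelled atoms bear over 0.10 e more charge, signs aside, at the transition state, acetonitrile in the conductor-like model lowers the barrier in 64, raises it in 15 and leaves it about the same in 21: this step belongs to the 21 with about the same barrier; in SMD acetonitrile leaves this step's barrier about the same.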